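Start with the ring of six atoms in which the bonds change, and read it off the reaction as drawn: `C1[CH:5]=[CH:2][CH:4]=[CH:8]1.CCOC(=O)[C:7]#[C:9]CC>>CCOC(=O)[C:7]1=[C:9](CC)[C@@H:5]2C[C@H:8]1[CH:4]=[CH:2]2`. Four of its atoms, C5, C2, C4 and C8, belong to the five-membered ring of the first molecule. The other two, C7 and C9, are the alkyne carbons; C7 carries the ester group and C9 the ethyl group. What must happen? Two bonds form, C5-C9 and C8-C7. C5-C2 and C4-C8 each drop to a single bond, C2-C4 rises to a double bond, and C9-C7 drops to a double bond. The step drawn here, read from left to right, is a Diels-Alder reaction with an alkyne as the dienophile. Turning an acyl group about its bond to the alkyne carbon can give more than one saddle point, and only one of them is given here, so its barrier is not shown to be the lowest; in a check of twelve reactions of ester and ketone alkynes (b3lyp-d3bj with def2-svp, three starts each, one group turned) two or three were found, the next about as high as the lowest on ten.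

So how high is this barrier, and what do you mean when you quote it? Which number belongs to which kind of energy? Here the level is ωB97M-V/def2-TZVP//B3LYP-D3(BJ)/def2-SVP in the gas phase, energies are told in electronic energy and a barrier is measured from the separated molecules, save where something else is named. For the saddle point of this step, the calculation gives a barrier of 16.9 kcal/mol in electronic energy above the separated molecules at ωB97M-V/def2-TZVP//B3LYP-D3(BJ)/def2-SVP in the gas phase.

Now keep the same saddle point in view and go from one kind of energy to the next. What does zero-point energy do? With it included, you read a barrier of 18.2 kcal/mol in electronic energy with zero-point energy above the separated molecules at ωB97M-V/def2-TZVP//B3LYP-D3(BJ)/def2-SVP in the gas phase. As a shift, at B3LYP-D3(BJ)/def2-SVP in the gas phase, electronic energy with zero-point energy in place of electronic energy raises the barrier, counted from the separated molecules, by 1.3 kcal/mol.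

Next comes enthalpy. The enthalpy of activation is the enthalpy of the saddle point minus that of the separated molecules, with zero-point energy, thermal energy and the pressure-volume term all included. For this step you get a barrier of 17.7 kcal/mol in enthalpy above the separated molecules at ωB97M-V/def2-TZVP//B3LYP-D3(BJ)/def2-SVP in the gas phase. At B3LYP-D3(BJ)/def2-SVP in the gas phase, enthalpy in place of electronic energy moves the barrier, counted from the separated molecules, by 0.8 kcal/mol: the two values count as about the same.

And free energy? The harmonic treatment yields a barrier of 31.3 kcal/mol in free energy (harmonic, 1 atm) above the separated molecules at ωB97M-V/def2-TZVP//B3LYP-D3(BJ)/def2-SVP in the gas phase. Seen as a shift, at B3LYP-D3(BJ)/def2-SVP in the gas phase, free energy (harmonic, 1 atm) in place of electronic energy raises the barrier, counted from the separated molecules, by 14.4 kcal/mol. What about the low modes? Treated after Grimme, they bring you to a barrier of 31.6 kcal/mol in free energy (low modes after Grimme, 1 atm) above the separated molecules at ωB97M-V/def2-TZVP//B3LYP-D3(BJ)/def2-SVP in the gas phase.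

One choice remains, the standard state. The harmonic treatment now gives a barrier of 29.4 kcal/mol in free energy (harmonic, 1 M) above the separated molecules at ωB97M-V/def2-TZVP//B3LYP-D3(BJ)/def2-SVP in the gas phase. With the low modes after Grimme, you have a barrier of 29.7 kcal/mol in free energy (low modes after Grimme, 1 M) above the separated molecules at ωB97M-V/def2-TZVP//B3LYP-D3(BJ)/def2-SVP in the gas phase.

Where does the step lead? The path has a -36.0 kcal/mol reaction energy in electronic energy between the minima at the two ends of the path at ωB97M-V/def2-TZVP//B3LYP-D3(BJ)/def2-SVP in the gas phase. It also has a -34.8 kcal/mol reaction energy in electronic energy between the minima at the two ends of the path at B3LYP-D3(BJ)/def2-SVP in the gas phase.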